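I start at the reactant end of the path, before any bond has started to change, with the scheme as drawn: `C[CH:9]=[N+:4]=[N-:1].C/[N:5]=[CH:7]/CC(F)F>>C[C@H:9]1[N:4]=[N:1][N:5](C)[C@@H:7]1CC(F)F`. As drawn, from left to right, this step is a 1,3-dipolar cycloaddition of a diazo compound to an imine.

Take the two partners one at a time. The diazo compound `C[CH:9]=[N+:4]=[N-:1]` is a short chain of four heavy atoms: a methyl group, then C9, then N4, then N1. C9 carries that methyl group and one hydrogen, and it is drawn double-bonded to N4. N4 is drawn double-bonded to N1. N4 bears the formal positive charge, N1 the formal negative charge, and neither nitrogen carries any other group.

The imine `C/[N:5]=[CH:7]/CC(F)F` has its double bond between N5 and C7. N5 carries a methyl group. C7 carries one hydrogen and a short side chain. That chain begins with a methylene carbon right next to C7, and the carbon beyond it bears two fluorines and a hydrogen. So no fluorine sits on a reacting atom or on a neighbour of one; the two fluorines stand one carbon further out.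

Now I read off what has to change. Two new bonds form: C9-C7 joins carbon to carbon, and N1-N5 joins nitrogen to nitrogen. C9 and N1 are the two atoms on either side of N4, and C7 and N5 are the two atoms of the imine double bond, so the diazo chain closes across that double bond. C9-N4 drops to a single bond, and C7-N5 drops to a single bond. N4-N1 is drawn as a double bond on both sides of the arrow.

Every atom of both partners ends up in the one product, `C[C@H:9]1[N:4]=[N:1][N:5](C)[C@@H:7]1CC(F)F`. It is a five-membered ring that runs C9, N4, N1, N5, C7 and back to C9, with three nitrogens in a row. The formal charges are gone. N5 now has three single bonds, to N1, to C7 and to its methyl group. C9 keeps its methyl group, C7 keeps its side chain, and each of these two ring carbons is drawn as a stereocentre.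

How far a bond has come means the share that it has made of its change in Wiberg bond order between the path's two ends; energies are electronic, at B3LYP-D3(BJ)/def2-SVP, in the gas phase, counted from the complex of the two partners. The barrier comes to 17.5 kcal/mol, the reaction energy to -22.6 kcal/mol. The saddle point in numbers: C9-C7 2.07 Å (bond order 0.46) and N1-N5 2.23 Å (bond order 0.30). At the saddle point the two forming bonds have come 37% of their way on the mean; its class, 66 steps computed alike, has a median of 37%, with eight of ten from 33% to 41%: this step lies inside that span. These steps split at their median reaction energy, -14.9 kcal/mol: the more downhill half has its saddle points at a median of 35%, the other half at 40%: in this class the bonds have come less far at the saddle points of the more downhill steps; this step is of the more downhill half. Three classes computed alike, in the order of their median reaction energies, each with that median and with the median of how far the bonds have come at its saddle points: an addition of a singlet carbene to an alkene (cyclopropanation), 40 steps: -47.4 kcal/mol, 34%; this step's class, 66 steps: -14.9 kcal/mol, 37%; a 1,3-shift of a silyl group from carbon to oxygen, 171 steps: -7.8 kcal/mol, 54%. In 62 of every 100 steps of this step's class the bond that stands in C9-C7's place is further along at the saddle point than the one in N1-N5's, in 0 the other way round; in 38 the two are level or no call can be made; in this step C9-C7 is the further along. On a next step of this step's class allow for 4 points to either side of the class's median: eight of ten or more of its steps lie within that; less far the more downhill that next step is.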